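`CN(C)C(=O)[C:9]1=[CH:2][CH:4]=[CH:5][CH2:3][CH2:8]1.Cl[C:7]#[CH:6]`

The bonds to be made are H3-C6 and H8-C7, and the bonds to be broken are H3-C3 and C8-H8, in this reaction: `CN(C)C(=O)[C:9]1=[CH:2][CH:4]=[CH:5][CH2:3][CH2:8]1.Cl[C:7]#[CH:6]>>CN(C)C(=O)[c:9]1[cH:2][cH:4][cH:5][cH:3][cH:8]1.Cl[CH:7]=[CH2:6]`. The step drawn here, read from left to right, is a transfer of two hydrogens from a cyclohexadiene to an alkyne, drawn as one step.

What gives up the hydrogens? The cyclohexadiene `CN(C)C(=O)[C:9]1=[CH:2][CH:4]=[CH:5][CH2:3][CH2:8]1` is a six-membered carbon ring with double bonds between C9 and C2 and between C4 and C5. The dimethylamide group stands on C9. C3 and C8 are neighbouring methylene carbons; C3 is bonded to C5 and C8 to C9, and H3 and H8 are one hydrogen of each.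

What takes them up? The alkyne `[CH:6]#[C:7]Cl` has a triple bond between C6 and C7, with a hydrogen on C6 and chlorine on C7.

Where does each hydrogen go? H3 leaves C3 and passes to C6, the end that carries hydrogen. H8 leaves C8 and passes to C7, the end that carries chlorine.

What stands on the right? The ring product `CN(C)C(=O)[c:9]1[cH:2][cH:4][cH:5][cH:3][cH:8]1` is a benzene ring bearing the dimethylamide group; C3 and C8 carry one hydrogen each, and C3-C8 gains double-bond character. The second product `[CH2:6]=[CH:7]Cl` is chloroethene: C6 holds two hydrogens, the former H3 among them, C7 holds chlorine and the former H8, and a double bond joins the two carbons.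

The comparison is of electronic energies in the gas phase; both levels are run on one set of geometries, from B3LYP-D3(BJ)/def2-SVP; each reaction energy is taken between the separate, relaxed molecules of the two sides. The reaction energy of this step is -59.5 kcal/mol at B3LYP-D3(BJ)/def2-SVP, -59.0 kcal/mol at B3LYP-D3(BJ)/def2-TZVP: a shift of +0.5 kcal/mol. Over 46 counted steps of this class, the shift has a median of +0.9 kcal/mol, eight of ten from +0.6 kcal/mol to +1.4 kcal/mol; this step is among those counted and lies under that span. Given a further step of the class, its reaction energy at B3LYP-D3(BJ)/def2-SVP plus 0.9 kcal/mol stands for the one at B3LYP-D3(BJ)/def2-TZVP, with a margin of 0.5 kcal/mol (how far that span reaches from its median); the margin tells how well the one level can stand in for the other in this class, not how accurate either is; 0.5 kcal/mol of margin on a median of 0.9 kcal/mol is more than half: what carries to a further step is the direction of the shift more than its size. Worked on this step, -59.5 kcal/mol plus 0.9 kcal/mol makes -58.6 kcal/mol, where B3LYP-D3(BJ)/def2-TZVP gives -59.0 kcal/mol; the difference, 0.4 kcal/mol, is inside the margin; taken over unchanged, the value at B3LYP-D3(BJ)/def2-SVP would lie 0.5 kcal/mol from the one at B3LYP-D3(BJ)/def2-TZVP; since the margin is the span's longer side, a step beyond the end nearer the median can still lie inside it.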